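`[CH2:9]=[S+:3][O-:1].FC(F)(F)[C:6]#[CH:2]>>FC(F)(F)[C:6]1=[CH:2][O:1][S:3][CH2:9]1`

`[CH2:9]=[S+:3][O-:1].O=[N+]([O-])c1ccc([C:6]#[CH:2])cc1>>O=[N+]([O-])c1ccc([C:6]2=[CH:2][O:1][S:3][CH2:9]2)cc1`

The two reactions shown share their class: either one, taken from left to right as drawn, is a 1,3-dipolar cycloaddition of a sulfine (a thiocarbonyl oxide) to an alkyne.

Single change between the two structures: the group on C6 is a trifluoromethyl group in the trifluoromethyl member and a 4-nitrophenyl group in the 4-nitrophenyl member. Left-hand side, in both members: two separate molecules. One is the sulfine `[CH2:9]=[S+:3][O-:1]`, with C9 doubly bonded to S3, a formal plus charge on S3 and a formal minus charge on O1. The other is the alkyne, `FC(F)(F)[C:6]#[CH:2]` in the trifluoromethyl member and `O=[N+]([O-])c1ccc([C:6]#[CH:2])cc1` in the 4-nitrophenyl member, with C6 triply bonded to C2. Right-hand side: one molecule, `FC(F)(F)[C:6]1=[CH:2][O:1][S:3][CH2:9]1` in the trifluoromethyl member and `O=[N+]([O-])c1ccc([C:6]2=[CH:2][O:1][S:3][CH2:9]2)cc1` in the 4-nitrophenyl member, built on a five-membered ring of C6, C2, O1, S3 and C9. The bond changes are the same in both. Two bonds form: C9-C6 and O1-C2. C9-S3 drops to a single bond. C6-C2 is a double bond on the right-hand side, its third bond gone. The two formal charges are gone as well. Where the group sits: directly on C6 on both sides, an atom whose bonds change, with C2 as its neighbour. In the 4-nitrophenyl member a ring carbon is bonded to C6, and the nitro group stands para to that bond.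

Only the kind of energy changes; level and medium stay B3LYP-D3(BJ)/def2-SVP and the gas phase; one definition serves both members: right-hand side less left-hand side, taken between the separate, relaxed molecules of the two sides; the structures of reactants and products were optimised once, at B3LYP-D3(BJ)/def2-SVP, and their harmonic frequencies come from that level too; a difference of 1.0 kcal/mol or less is too close to call; above that, the lower reaction energy is the more negative or less positive one; free energy is meant at 298.15 K, with each molecule as an ideal gas at 1 atm; where two molecules become one, the free motion of two is traded for vibration in one, and the entropy so lost puts the reaction energy in free energy above the electronic one. In electronic energy the trifluoromethyl member shows a reaction energy of -73.8 kcal/mol, the 4-nitrophenyl member one of -66.7 kcal/mol; the two differ by 7.1 kcal/mol, with the trifluoromethyl member the lower. In free energy the reaction energy of the trifluoromethyl member is -57.0 kcal/mol and that of the 4-nitrophenyl member -49.6 kcal/mol: a difference of 7.4 kcal/mol, and the trifluoromethyl member lies lower. The difference, the 4-nitrophenyl member's reaction energy less the trifluoromethyl member's, is what a formal exchange would cost or give: the 4-nitrophenyl member's reaction forwards together with the trifluoromethyl member's backwards. As the kind of energy changes, the trifluoromethyl member's reaction energy shifts by +16.8 kcal/mol, the 4-nitrophenyl member's by +17.1 kcal/mol; with its sign, the difference is +7.1 kcal/mol before and +7.4 kcal/mol after the change, 0.3 kcal/mol apart. From 461 reactions of this class 566 pairs were formed and counted: signs aside, the median is 17.2 kcal/mol for a reaction energy's shift and 0.6 kcal/mol for a difference's change, and 1.0 kcal/mol bounds the change in eight pairs out of ten; of 435 pairs with a lower member in electronic energy, that member is still the lower in free energy in 403, the other one in none, and the call is too close in 32; this pair was itself counted. For a pair of the class that was not counted, the difference in free energy can be put equal to the one in electronic energy, a rule that is off by 1.0 kcal/mol or less eight times out of ten; the ranking is kept in 403 of 435 ranked pairs; the 0.6 kcal/mol of a difference compares with 17.2 kcal/mol for a reaction energy on its own: at least double; agreement between the two settings is counted; the accuracy of the harmonic treatment is a separate matter. The rule, applied to this pair, misses by 0.3 kcal/mol, within the 1.0 kcal/mol allowed; in electronic energy as in free energy, the lower reaction energy belongs to the trifluoromethyl member.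

How often such an estimate holds was counted on some computed cases of the class; for further cases it may hold less often.

The def2-SVP basis is too small for the bonds of oxidised sulfur. With the geometries unchanged, a better level, ωB97M-V/def2-TZVP, gives electronic reaction energies of -60.1 kcal/mol for the trifluoromethyl member and -52.2 kcal/mol for the 4-nitrophenyl member.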